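`N=[C:8]=[NH:7].N=[C:6]=[NH:3]`

I start with the ring. Four atoms carry everything: N7, C8, N3 and C6. They come from two copies of the same molecule, `N=[C:8]=[NH:7]` and `N=[C:6]=[NH:3]`. Each copy gives one carbon and one nitrogen. The whole change reads `N=[C:8]=[NH:7].N=[C:6]=[NH:3]>>N=[C:8]1[NH:7][C:6](=N)[NH:3]1`.

I go round the ring bond by bond. N7-C6 forms. C8-N3 forms. These two join one molecule to the other. The other two sides of the ring are already there. N7-C8 drops to a single bond. N3-C6 drops to a single bond. The outer nitrogen on C8 and the outer nitrogen on C6 stay doubly bonded as drawn. The product `N=C1NC(=N)N1` is a four-membered ring, carbon and nitrogen alternating.

The two partners are drawn alike, and the two new bonds are of one kind, carbon to nitrogen. That leaves me with questions. Do the two new bonds close at one pace, or does one go ahead of the other? Where on the path does the transition state lie? How high is the barrier?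

I fix my terms, then I walk. On the bonds, by bond order is meant the Wiberg bond order in the IAO basis, by charge the IAO charge. On the energies, the level is B3LYP-D3(BJ)/def2-SVP in the gas phase and the energies are given in electronic energy, unless something else is named; a barrier is counted from the complex of the two partners.

I walk from the reactant end. My eyes go to the two gaps between the molecules, length and bond order of each. In the calculation, at 24% of the stretch of the path in which the bonds change the electronic energy at B3LYP-D3(BJ)/def2-SVP in the gas phase is 31.9 kcal/mol above the complex of the two partners, with N7-C6 at 2.37 Å (bond order 0.05), C8-N3 at 1.92 Å (0.29).

I keep that in mind and move on. Next I want the place of the top of the path. The search for the saddle point says that the transition state lies at 43% of the stretch of the path in which the bonds change. I note that place and step just past it. There I look at the same two contacts again, and at the energy beside them. The computed path shows that at 50% of the stretch of the path in which the bonds change the electronic energy at B3LYP-D3(BJ)/def2-SVP in the gas phase is 37.1 kcal/mol above the complex of the two partners, with N7-C6 at 2.14 Å (bond order 0.26), C8-N3 at 1.64 Å (0.66).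

I set the two points side by side in my head and read each pair of bond orders for myself. Now the sequence question has to be closed. As for the sequence, along the path N7-C6 lags behind C8-N3.

The number of stages is still open. On that, the path runs in one stage.

Only the height remains. The top of this path stands for a barrier of 38.0 kcal/mol in electronic energy above the complex of the two partners at B3LYP-D3(BJ)/def2-SVP in the gas phase. A second energy evaluation on the same geometry yields a barrier of 38.9 kcal/mol in electronic energy above the complex of the two partners at ωB97M-V/def2-TZVP//B3LYP-D3(BJ)/def2-SVP in the gas phase.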